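`[CH2:5]=[S+:6][O-:1].C[C:3]#[C:9]C(F)(F)F`

What changes in the reaction of `[CH2:5]=[S+:6][O-:1]` with an alkyne when the trifluoromethyl group on C9 becomes a difluoromethyl group?

Start with the bonds. Two bonds have to form: C5-C9, from the methylene end of `[CH2:5]=[S+:6][O-:1]` to the alkyne carbon that carries the fluorinated group, and O1-C3, from the oxygen to the alkyne carbon that carries the methyl group. C5-S6 drops to a single bond, and C9-C3 drops to a double bond. The product, `C[C:3]1=[C:9](C(F)(F)F)[CH2:5][S:6][O:1]1` in the trifluoromethyl case, is a ring of five atoms: O1, C3, C9, C5 and S6.

Now the change itself. The partner `C[C:3]#[C:9]C(F)(F)F` is replaced by `C[C:3]#[C:9]C(F)F`, and the rest of the pair stays identical. The group that differs sits directly on C9, a reacting atom that takes on a new bond, C5-C9.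

Three questions are open. How high is the barrier in each member? What do the new bonds and the reacting atoms look like at each transition state? Where does each path end?

Take the barrier. What follows is electronic energy at ωB97M-V/def2-TZVP on geometries from B3LYP-D3(BJ)/def2-SVP in the gas phase wherever nothing else is named, with each barrier counted from the complex of the two partners. Going from the trifluoromethyl member to the difluoromethyl member raises the barrier in electronic energy above the complex of the two partners at ωB97M-V/def2-TZVP//B3LYP-D3(BJ)/def2-SVP in the gas phase by 1.2 kcal/mol, from 23.0 kcal/mol to 24.2 kcal/mol.

Next come the two transition states. By bond order is meant the Wiberg bond order in the IAO basis, by charge the IAO charge, at B3LYP-D3(BJ)/def2-SVP. The transition state is early in both members. What about C5-C9, the new bond on the carbon that carries the group, and then O1-C3? The two members are about the same in the C5-C9 distance, the O1-C3 distance, the charge on C5, the charge on O1 and the charge on C3, all at the transition state.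

That leaves C9 itself, the atom that carries the group. The calculation shows C9 with a charge of -0.16 e at the transition state of the trifluoromethyl member, beside C9 with a charge of -0.14 e at the transition state of the difluoromethyl member.

Where does the step end, once the ring is closed? The reaction energy in electronic energy between the minima at the two ends of the path at ωB97M-V/def2-TZVP//B3LYP-D3(BJ)/def2-SVP in the gas phase for the difluoromethyl member, -50.3 kcal/mol, is higher than that for the trifluoromethyl member, -52.3 kcal/mol.

And what do the barriers look like at the level of the geometries themselves? The optimised structures of the first pair of partners come to a barrier for the trifluoromethyl member of 16.1 kcal/mol in electronic energy above the complex of the two partners at B3LYP-D3(BJ)/def2-SVP in the gas phase. Those of the second pair come to a barrier for the difluoromethyl member of 17.7 kcal/mol in electronic energy above the complex of the two partners at B3LYP-D3(BJ)/def2-SVP in the gas phase.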